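When these two molecules join, which of the new bonds moves first? Here is what we have on the board: `CC(=O)[C:9](C(C)=O)=[S+:2][O-:3].c1coc([C:8]#[CH:4])n1>>CC(=O)[C:9]1(C(C)=O)[S:2][O:3][C:8](c2ncco2)=[CH:4]1`. As drawn, from left to right, this step is a 1,3-dipolar cycloaddition of a sulfine (a thiocarbonyl oxide) to an alkyne. Partner A is `CC(=O)[C:9](=[S+:2][O-:3])C(C)=O`, which bears S2, O3 and C9, and partner B is `[CH:4]#[C:8]c1ncco1`, which bears C4 and C8.

Let us read the drawing slowly. C9 bears two acetyl groups and is doubly bonded to S2, and S2 carries O3. In partner B, C4 is the terminal alkyne carbon with its hydrogen, and C8 bears a five-membered ring holding oxygen and nitrogen. Two bonds form, C9-C4 and O3-C8, and none breaks as drawn. C9-S2 drops to a single bond, and C4-C8 is drawn triple on the left and double on the right. The product is a five-membered ring of C9, S2, O3, C8 and C4.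

That leaves us some open questions. Does the path stop at an intermediate on the way? Where between the two ends does the saddle point lie? And which partner pays for the bending?

We start with the geometry of the saddle point. The optimised structure has lengths of 2.06 Å for C9-C4 and 2.46 Å for O3-C8 at the transition state, and the ring ends up with a C9-C4 distance of 1.50 Å at the product end of the path and an O3-C8 distance of 1.36 Å. To compare the bonds, we fix our terms: the charges are IAO charges and the bond orders are of Wiberg's kind, in the IAO basis, at B3LYP-D3(BJ)/def2-SVP. The bond order of O3-C8 at the transition state, 0.19, is smaller than that of C9-C4, 0.42. The bonds already present in the partners show C9-S2 with a bond order of 1.22 at the transition state, C4-C8 with a bond order of 2.41 and S2-O3 with a bond order of 1.24.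

Now our opening question has its answer: along the path C9-C4 changes before O3-C8, and the path has a single stage. The two forming bonds have a synchronicity of 0.59 at the transition state. As for the position, the saddle point is early, and on average the two forming bonds stand at 29% of their change in bond order at the transition state.

Next we turn to energies. For these, here the level is ωB97M-V/def2-TZVP//B3LYP-D3(BJ)/def2-SVP in the gas phase, energies are told in electronic energy with zero-point energy and a barrier is measured from the complex of the two partners, save where something else is named. What does it cost to bend each partner into this shape? The electronic distortion energy of partner B at B3LYP-D3(BJ)/def2-SVP in the gas phase, 7.8 kcal/mol, is smaller than that of partner A, 19.8 kcal/mol. Between the bent partners, the calculation finds an electronic interaction energy of -13.7 kcal/mol between the two distorted partners at the transition state at B3LYP-D3(BJ)/def2-SVP in the gas phase.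

How high is the climb from the complex? The step comes out with a 30.1 kcal/mol barrier at ωB97M-V/def2-TZVP//B3LYP-D3(BJ)/def2-SVP in the gas phase, in electronic energy with zero-point energy, above the complex of the two partners. And where does the step end? Past the saddle point, the ring stands at a reaction energy of -44.9 kcal/mol at ωB97M-V/def2-TZVP//B3LYP-D3(BJ)/def2-SVP in the gas phase, in electronic energy with zero-point energy, between the minima at the two ends of the path.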